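The question is which bonds change in this one step and what its barrier comes to. Read as drawn, `N#C[C:9]1=[C:1](c2ccc(Cl)cc2)[C@H:3]2O[C@@H:8]1[CH:7]=[CH:2]2>>N#C[C:9]#[C:1]c1ccc(Cl)cc1.o1[cH:3][cH:2][cH:7][cH:8]1` has a cyano group on C9 and a para-chlorophenyl group on C1, and these two carbons are joined by a double bond. As drawn, from left to right, this step is a retro-Diels-Alder loss of an alkyne from a 7-oxanorbornadiene to a furan.

The reactant `N#C[C:9]1=[C:1](c2ccc(Cl)cc2)[C@@H:3]2[CH:2]=[CH:7][C@H:8]1O2` is a bicycle. Its six-membered carbocycle runs C1, C3, C2, C7, C8, C9, and an oxygen atom bridges C3 and C8, which closes two five-membered rings through that oxygen. C3 and C8 are the bridgehead carbons: each bears one hydrogen, the bridging oxygen and two ring carbons, with C3 bonded to C1 and C2, and C8 bonded to C9 and C7. The other double bond of the reactant, C2-C7, carries one hydrogen on each of its carbons and no further group. Both carbon-oxygen bonds of the bridge stay in place on the two sides of the arrow.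

Two bonds break in this step: C3-C1 and C8-C9. These are the two single bonds that tie the substituted two-carbon unit to the bridgeheads. No pair of atoms that starts unbonded ends up bonded. C9-C1 rises to a triple bond, C3-C2 and C7-C8 each rise to a double bond, and C2-C7 drops to a single bond. One molecule gives two. What is new on the right of the arrow is the five-membered furan ring `[cH:7]1[cH:2][cH:3]o[cH:8]1`, made of the oxygen, C3, C2, C7 and C8, and the alkyne `N#C[C:9]#[C:1]c1ccc(Cl)cc1`, whose triple bond C9-C1 bears the cyano group on C9 and the para-chlorophenyl group on C1.

In this class one molecule passes through the saddle point; level, geometries and harmonic frequencies: B3LYP-D3(BJ)/def2-SVP; an ideal gas, 298.15 K, 1 atm; barriers count from the reactant at its lowest located minimum. A Gibbs free energy of activation adds to the electronic barrier the changes in zero-point energy, thermal enthalpy and, times minus the temperature, entropy. 33.1 kcal/mol in electronic energy, 29.7 kcal/mol in free energy: a correction of -3.4 kcal/mol. One molecule keeps its translation and nearly all its rotation: the entropy term alone comes to -1.6 kcal/mol. Four in five of 196 counted reactions of the class show a correction from -4.4 kcal/mol to -3.0 kcal/mol, median -3.8 kcal/mol; here it lies inside that range. What to try on a further reaction of the class: take off 3.8 kcal/mol, allow a margin of 0.8 kcal/mol; at least four cases in five stayed inside that. For this reaction the median correction gives 29.3 kcal/mol, the computed barrier 29.7 kcal/mol: a gap of 0.4 kcal/mol, inside the margin.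

How often such an estimate holds was counted on some computed cases of the class; for further cases it may hold less often.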